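`C[N:8]1[C:3](=[O:6])[C:4](=O)[C:7](Cl)=[C:2]1c1ccccc1`

What number is the barrier of this step, and how far does it move with the kind of energy and the level of theory?

Two bonds have to break and none is drawn as new: N8-C3 and C3-C4 in `C[N:8]1[C:3](=[O:6])[C:4](=O)[C:7](Cl)=[C:2]1c1ccccc1>>C/[N:8]=[C:2](\c1ccccc1)[C:7](Cl)=[C:4]=O.[C-:3]#[O+:6]`. The step drawn here, read from left to right, is a loss of carbon monoxide from a pyrrole-2,3-dione to an imidoylketene. The reactant holds a five-membered ring. C3 is bonded to N8, to C4 and to O6. With both ring bonds of C3 broken, C3 and O6 leave as carbon monoxide. The four remaining ring atoms become an open chain: N8-C2 rises to a double bond, C4-C7 rises to a double bond, and C7-C2 drops to a single bond; in the carbon monoxide, C3-O6 rises to a triple bond. The methyl group stays on N8, the chlorine on C7 and the phenyl group on C2. How high does the saddle point stand above the reactant? And does one saddle point carry one number?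

Here the level is ωB97M-V/def2-TZVP//B3LYP-D3(BJ)/def2-SVP in the gas phase, energies are told in electronic energy and a barrier is measured from the reactant at its lowest located minimum, save where something else is named. On that convention the calculation finds a barrier of 47.8 kcal/mol in electronic energy above the reactant at its lowest located minimum at ωB97M-V/def2-TZVP//B3LYP-D3(BJ)/def2-SVP in the gas phase.

Begin with the kind of energy. Zero-point energy is the first term to enter, and the step then shows a barrier of 44.1 kcal/mol in electronic energy with zero-point energy above the reactant at its lowest located minimum at ωB97M-V/def2-TZVP//B3LYP-D3(BJ)/def2-SVP in the gas phase. The enthalpy of activation is the enthalpy of the saddle point minus the enthalpy of the reactant, each with its thermal terms. With that quantity the climb comes to a barrier of 45.0 kcal/mol in enthalpy above the reactant at its lowest located minimum at ωB97M-V/def2-TZVP//B3LYP-D3(BJ)/def2-SVP in the gas phase. Free energy is next, and the harmonic treatment gives a barrier of 42.6 kcal/mol in free energy (harmonic, 1 atm) above the reactant at its lowest located minimum at ωB97M-V/def2-TZVP//B3LYP-D3(BJ)/def2-SVP in the gas phase. The standard state is the next thing to vary, and the step then has a barrier of 42.6 kcal/mol in free energy (harmonic, 1 M) above the reactant at its lowest located minimum at ωB97M-V/def2-TZVP//B3LYP-D3(BJ)/def2-SVP in the gas phase. A different treatment of the low modes yields a barrier of 43.2 kcal/mol in free energy (low modes after Grimme, 1 atm) above the reactant at its lowest located minimum at ωB97M-V/def2-TZVP//B3LYP-D3(BJ)/def2-SVP in the gas phase, and its partner in the other standard state is a barrier of 43.2 kcal/mol in free energy (low modes after Grimme, 1 M) above the reactant at its lowest located minimum at ωB97M-V/def2-TZVP//B3LYP-D3(BJ)/def2-SVP in the gas phase.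

What happens when the kind of energy returns to the electronic one and only the level of theory is exchanged? With the saddle point and the minima on both sides kept as optimised at B3LYP-D3(BJ)/def2-SVP, the barrier in electronic energy above the reactant at its lowest located minimum in the gas phase comes to 50.8 kcal/mol at B3LYP-D3(BJ)/def2-SVP, 49.2 kcal/mol at B3LYP/6-31G(d), 48.0 kcal/mol at M06-2X/6-311+G(d,p), 54.6 kcal/mol at PBE0-D3(BJ)/def2-TZVP and 47.8 kcal/mol at ωB97M-V/def2-TZVP. Each of these can also be set against the level of the geometries. Taking the levels one by one, from B3LYP-D3(BJ)/def2-SVP to B3LYP/6-31G(d)//B3LYP-D3(BJ)/def2-SVP the barrier, counted from the reactant at its lowest located minimum, falls by 1.6 kcal/mol; both barriers are in electronic energy in the gas phase. Next, from B3LYP-D3(BJ)/def2-SVP to M06-2X/6-311+G(d,p)//B3LYP-D3(BJ)/def2-SVP the barrier, counted from the reactant at its lowest located minimum, falls by 2.8 kcal/mol; both barriers are in electronic energy in the gas phase. Then, from B3LYP-D3(BJ)/def2-SVP to PBE0-D3(BJ)/def2-TZVP//B3LYP-D3(BJ)/def2-SVP the barrier, counted from the reactant at its lowest located minimum, rises by 3.8 kcal/mol; both barriers are in electronic energy in the gas phase.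

Where does the step lead, with `C/N=C(/C(Cl)=C=O)c1ccccc1` and `[C-]#[O+]` as its products? The step ends with a 34.4 kcal/mol reaction energy in electronic energy between the minima at the two ends of the path at ωB97M-V/def2-TZVP//B3LYP-D3(BJ)/def2-SVP in the gas phase. The path closes with a 43.2 kcal/mol reaction energy in electronic energy between the minima at the two ends of the path at B3LYP-D3(BJ)/def2-SVP in the gas phase.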